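What happens, bond by bond, when this azide meets this alkyne, and how high is the barrier on the way to the product?

Look first at the groups that sit on and next to the reacting atoms in the drawn reaction, `C[N:3]=[N+:4]=[N-:1].COC(=O)[C:7]#[C:2]C(F)(F)F>>COC(=O)[c:7]1[n:3](C)[n:4][n:1][c:2]1C(F)(F)F`.

The step drawn here, read from left to right, is a 1,3-dipolar cycloaddition of an azide to an alkyne.

The azide, `C[N:3]=[N+:4]=[N-:1]`, is a chain of three nitrogens with a methyl group on one end. That end is N3. The middle atom, N4, carries the formal plus charge. The far end, N1, carries the formal minus charge and bears no group at all. The alkyne, `COC(=O)[C:7]#[C:2]C(F)(F)F`, has a carbon-carbon triple bond between C7 and C2, and neither carbon bears a hydrogen. C7 carries a methyl ester group, attached through the carbonyl carbon of the ester. C2 carries a trifluoromethyl group.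

The labels pair the ends of the two molecules: N3 goes with C7, and N1 goes with C2. Two bonds form in this step. N3-C7 is a new bond between the nitrogen with the methyl group and the carbon with the ester. N1-C2 is a new bond between the nitrogen end with no group and the carbon with the trifluoromethyl group. C7-C2 is drawn triple in the alkyne and is no longer triple in the product.

The product, `COC(=O)[c:7]1[c:2](C(F)(F)F)[n:1][n:4][n:3]1C`, is a triazole with a new five-membered ring and no formal charges. In it, N3 bears the methyl group, C7 bears the ester and C2 bears the trifluoromethyl group, while N4 and N1 bear no group.

Counted from the separated molecules; in this class two molecules meet at the saddle point; all at B3LYP-D3(BJ)/def2-SVP, geometries and harmonic frequencies too, as ideal gases at 298.15 K and 1 atm each. Added here are the changes in zero-point energy and thermal enthalpy and the entropy term, which is minus the temperature times the change in entropy. This reaction's barrier: 7.7 kcal/mol in electronic energy, 22.3 kcal/mol in free energy; the correction is +14.6 kcal/mol. The entropy term alone comes to +14.2 kcal/mol: at the saddle point two molecules move as one unit, and free motion has turned into vibration. Four in five of 132 counted reactions of the class show a correction from +11.5 kcal/mol to +14.1 kcal/mol, median +12.4 kcal/mol; here it lies over that range. For a further reaction of the class: its electronic barrier plus 12.4 kcal/mol, margin 1.7 kcal/mol: enough in at least four of five counted reactions. For this reaction the sum is 20.1 kcal/mol, the computed barrier 22.3 kcal/mol: a gap of 2.2 kcal/mol, outside the margin.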